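`C/[N+:7]([CH2-:5])=[CH:8]/C#N.CC(C)(C)[C:3]#[CH:1]`

Notes to self on the ring closure of the ylide with the alkyne. Two bonds have to be made: C8-C1 forms and C5-C3 forms. Nothing is broken outright as drawn. The alkyne bond C1-C3 drops to a double bond in the product and N7-C8 drops to a single bond, and those are the other bond changes the drawings show plainly.

The structures, so I can find the atoms again. The three-atom partner is `C/[N+:7]([CH2-:5])=[CH:8]/C#N`. Its carbanionic methylene end is C5, the positively charged nitrogen N7 carries a methyl group, and C8 is the carbon that bears the cyano group. The two-atom partner is `CC(C)(C)[C:3]#[CH:1]`. Here C1 is the terminal alkyne carbon with its hydrogen, and C3 is the inner one, which carries the tert-butyl group. The pairing is fixed by the product `CC(C)(C)[C:3]1=[CH:1][C@H:8](C#N)[N:7](C)[CH2:5]1`: the cyano-bearing C8 joins the terminal C1, and the methylene C5 joins the substituted C3. The product ring has five members, with one nitrogen, one double bond and one stereocentre at the cyano-bearing carbon.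

Questions I want answered while walking along the path. How high is the climb? Where on the path does the transition state lie? Do the two new bonds change together or one after the other? Does the path show one stage or more?

Conventions, once: charges are IAO charges and bond orders are Wiberg bond orders in the IAO basis. For the energies, barriers are counted from the complex of the two partners; unless something else is named they are given in electronic energy, in the gas phase, at B3LYP-D3(BJ)/def2-SVP.

Start on the reactant side of the top and look at the two carbon-carbon gaps, one at each end of the ylide. In the calculation, 26% into the stretch of the path in which the bonds change, the electronic energy at B3LYP-D3(BJ)/def2-SVP in the gas phase stands at 8.0 kcal/mol above the complex of the two partners; C8-C1 is 2.55 Å long (bond order 0.16), C5-C3 is 2.49 Å long (0.18). What to check here is how the two distances and the two bond orders stand side by side, given that one end carries a cyano group and the other faces a tert-butyl group.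

Next thing to look for is the top itself. As for its position, the transition state comes at 32% of the stretch of the path in which the bonds change. Judged by how far the bond changes have come, the transition state is early. The saddle point stands for a barrier in electronic energy above the complex of the two partners at B3LYP-D3(BJ)/def2-SVP in the gas phase that comes to 8.4 kcal/mol. A single-point energy on the same geometry yields a barrier in electronic energy above the complex of the two partners at ωB97M-V/def2-TZVP//B3LYP-D3(BJ)/def2-SVP in the gas phase that comes to 9.5 kcal/mol.

Now the question of the two bonds against each other. The computed bond orders say that at the transition state, C5-C3 and C8-C1 are about equally far along. Past the top, C5-C3 is half changed at 50% of the stretch of the path in which the bonds change, and C8-C1 is half changed at 54% of that stretch. On the shape of the whole event, along the path the bonds change in one stage.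

Finally the product end. What to look at there is whether the two gaps have become ordinary ring bonds, and where the energy has ended up relative to the starting complex. The optimised path has this close to its end: 99% into the stretch of the path in which the bonds change, the electronic energy at B3LYP-D3(BJ)/def2-SVP in the gas phase stands at 51.5 kcal/mol below the complex of the two partners; C8-C1 is 1.63 Å long (bond order 0.93), C5-C3 is 1.58 Å long (0.96).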